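`CO[B:5](OC)[C@H:4]1[CH:3]=[CH:9][C:7](c2ccoc2)=[CH:8]1`

To make: B5-C3. To break: B5-C4. The reaction as drawn is `CO[B:5](OC)[C@H:4]1[CH:3]=[CH:9][C:7](c2ccoc2)=[CH:8]1>>CO[B:5](OC)[C@@H:3]1[CH:4]=[CH:8][C:7](c2ccoc2)=[CH:9]1`. As drawn, from left to right, this step is a [1,5]-sigmatropic shift of a boryl group around a cyclopentadiene ring. The two sides of this step are mirror images of one molecule, which a drawing without stereo marks does not show: the step is degenerate. The reactant is a five-membered carbon ring, running C4, C3, C9, C7, C8 and back to C4. C4 is its one saturated carbon, and it carries one hydrogen and the boron B5. B5 has three neighbours: C4 and the oxygens of two methoxy groups. The ring's two double bonds are C3-C9 and C7-C8, and the single bond C9-C7 links them. C3, the ring neighbour of C4 that takes the boron, carries one hydrogen, as do C8 and C9. C7 has no hydrogen: it carries the substituent, a furan ring joined through a carbon that has one ring carbon between it and the ring oxygen. In the product C3 is the saturated carbon, bearing B5 and one hydrogen, and C4, now free of boron, is an alkene carbon with its one hydrogen. C3-C9 drops to a single bond and C7-C8 drops to a single bond, while C4-C8 rises to a double bond and C9-C7 rises to a double bond. Counted from the reactant at its lowest located minimum: electronic energies, gas phase, geometries from B3LYP-D3(BJ)/def2-SVP throughout. This step's barrier is 15.3 kcal/mol at B3LYP/def2-SVP and 15.9 kcal/mol at B3LYP-D3(BJ)/def2-SVP: it moves by +0.6 kcal/mol. The moves of 92 steps computed alike in its class have the median +0.1 kcal/mol; eight of ten of those steps lie between -0.9 kcal/mol and +0.8 kcal/mol: this step lies inside that span. In the median the class hardly moves, by +0.1 kcal/mol: what matters is the allowance; the class's median added to the barrier at B3LYP/def2-SVP estimates the barrier at B3LYP-D3(BJ)/def2-SVP for a next step computed alike, 1.0 kcal/mol being the allowance: eight of ten or more of the counted steps lay inside. Taken as it is, this step's barrier at B3LYP/def2-SVP misses the one at B3LYP-D3(BJ)/def2-SVP by 0.6 kcal/mol; after the median is added the sum, 15.4 kcal/mol, stands 0.5 kcal/mol away, within the allowance. This step is itself among the 92 steps counted.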